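We begin with the bonds that form and break, and we draw the aryl iodide with its isoxazolone ring next to the copper complex: `O=C1CC(c2ccc[c:4]([I:1])c2)=NO1.[Cu:3]<-1(<-[n]2c(cccc2)-c2cccc[n]12)[N:2]1CCCC1=O>>[Cu:3]<-1([c:4]2cc(C3=NOC(=O)C3)ccc2)([N:2]2C(=O)CCC2)(<-[n]2ccccc2-c2[n]1cccc2)[I:1]`. As the drawing has it, Cu3-C4 and Cu3-I1 form while C4-I1 breaks. The source of both energies and geometries is a neural network potential named OrbMol v2. At the start Cu3 holds bipyridine and a deprotonated pyrrolidinone. The step is an oxidative addition of an aryl halide to a neutral copper complex. The two drawn molecules lie together as one complex at the start, and at the start the aryl halide lies beside the complex and is not bound to Cu3, so the barrier holds its whole approach. This is a single step of the cycle, from a complex treated as formed. On the arene, the isoxazolone ring sits meta to C4, and the carbons flanking C4 carry hydrogen.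

The forecaster was given the drawing, the kind of step, the method and a note on the starting form, and no number. The forecaster read the copper as an electron-rich centre, pushed on by the neutral bipyridine chelate and by the strongly donating lactam nitrogen N2, and saw that this donation favoured attack on the weak C4-I1 bond. Against that it weighed how tightly copper holds its d electrons and how reluctantly it gives them up, and it settled on a substantial barrier. It judged that the lactam carbonyl took some charge off N2, that the meta ring helped only modestly by lowering the arene acceptor orbital, and that with nothing ortho to C4, crowding added little. It also pictured dispersion and electrostatic contact between the aryl iodide and the complex deepening the start, which pushed its estimate up. The end it saw as a crowded copper species with a strong Cu3-C4 bond and a weak, long Cu3-I1 bond, lying uphill with nothing around it to stabilise the polar bonds. The saddle it drew as a ring-like arrangement of Cu3, C4 and I1, fairly late for an uphill step, with Cu3-C4 already near its final length and C4-I1 well stretched.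

We now write down what the calculation gives. All three points were computed with paired spins, as a singlet. OrbMol v2 aims to copy ωB97M-V/def2-TZVPD, and a small network taught at that level on like steps corrected the electronic energies. Zero-point energy is left out of the electronic energies. The measure is gas-phase electronic energy, from the starting minimum. We read off an activation barrier of 22.6 kcal/mol. A single arrangement and conformer of the partners was followed, and a lower one is not ruled out. The guess of 28.0 kcal/mol for the barrier turned out 5.4 kcal/mol too high. The step ends 20.2 kcal/mol above its start. For the end minus the start the forecast was 12.0 kcal/mol, 8.2 kcal/mol too low. In one direction, forward or back, the barrier lies near the error of the method.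

What does the breaking bond do? C4-I1 is 2.09 Å at the start, 2.45 Å at the saddle and 3.00 Å at the end. The guess of 2.38 Å for C4-I1 in the transition structure came out 0.07 Å too short. And the forming bond? Cu3-C4 is 2.04 Å at the saddle and 1.90 Å at the end. For Cu3-C4 at the saddle point the guess came to 1.98 Å, 0.06 Å too short. How far has the iodine come onto the metal? At the transition state Cu3-I1 is 2.52 Å, at the end 2.48 Å. What happens around the metal meanwhile? Cu3-N2 is 1.98 Å at the saddle point and 1.90 Å at the end. The angle C4-Cu3-I1 is 64° at the transition state and 85° at the end, and the angle N2-Cu3-C4 runs from 92° in the transition state to 86° at the end. At the end of this step one nitrogen of the chelating ligand is held only loosely by copper.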